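The bonds that have to be made and broken are read from the labelled reaction `C[Si](C)(C)[N:5]=[N+:3]=[N-:2].Cl[C:7]#[CH:6]>>C[Si](C)(C)[n:5]1[n:3][n:2][cH:6][c:7]1Cl`. As drawn, from left to right, this step is a 1,3-dipolar cycloaddition of an azide to an alkyne. Two new bonds have to be made, N5-C7 and N2-C6, and each joins a nitrogen atom of the azide to a carbon atom of the alkyne. None of the bonds between the reacting atoms breaks outright; three of them remain in the product with a changed bond order. N5-N3 drops to a single bond. C7-C6, the triple bond of the alkyne, drops to a double bond in the ring, written in its alternating form. N3-N2, a double bond in the azide as drawn, ends up between the two ring nitrogen atoms that carry no group.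

The first molecule, the azide `C[Si](C)(C)[N:5]=[N+:3]=[N-:2]`, is trimethylsilyl azide. Three methyl groups sit on the silicon atom, and the silicon atom sits on N5, at one end of the nitrogen chain. N3 stands in the middle of the chain with a formal positive charge, and N2 stands at the other end with a formal negative charge and no further group. The second molecule, `[CH:6]#[C:7]Cl`, is chloroacetylene, in which C7 bears the chlorine atom and C6 bears a hydrogen atom.

As drawn, the silicon-bearing N5 is joined to the chlorine-bearing C7, and the unsubstituted N2 to the hydrogen-bearing C6. The product `C[Si](C)(C)[n:5]1[n:3][n:2][cH:6][c:7]1Cl` is a triazole with a ring of five atoms, N5, N3, N2, C6 and C7, and it carries no formal charges. The trimethylsilyl group stays on N5 and the chlorine atom stays on C7, so these two groups sit on neighbouring ring atoms. The silicon-nitrogen bond and the carbon-chlorine bond are absent from the bonds that change. At the transition state the reacting atoms form a ring of five atoms, closed by the two forming links N5-C7 and N2-C6.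

Energies are electronic, at B3LYP-D3(BJ)/def2-SVP in the gas phase, counted from the complex of the two partners; how far a bond has come means the share made of its change in Wiberg bond order between the path's two ends. The step has a barrier of 21.1 kcal/mol and a reaction energy of -66.3 kcal/mol. At the saddle point N5-C7 measures 2.14 Å (bond order 0.30) and N2-C6 measures 2.20 Å (bond order 0.30). There the two forming bonds have come 23% of their way on the mean; in its class, 145 steps computed alike, the median is 22% and eight of ten lie between 21% and 24%: this step lies at the upper edge of that span. Of these steps the half with a reaction energy of -66.6 kcal/mol or under has its saddle points at a median of 21%, the other half at 22%: in this class the two halves do not part clearly; this step is of the less downhill half. Over 87 classes computed alike the classes' saddle points lie at a median of 27% in the most downhill third of the classes, by their median reaction energies (-107.9 kcal/mol to -31.5 kcal/mol), of 39% in the middle third and of 51% in the third at the uphill end (-9.5 kcal/mol to +39.7 kcal/mol); this step's class, at -66.6 kcal/mol, stands in the first third; for related steps textbooks know this direction, the more downhill the earlier the saddle point, as the Hammond postulate.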